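`C/[C:4](c1ccc([N+](=O)[O-])cc1)=[S+:6]\[O-:7].FC(F)(F)[C:1]#[CH:9]>>C[C@@:4]1(c2ccc([N+](=O)[O-])cc2)[S:6][O:7][C:1](C(F)(F)F)=[CH:9]1`

`CC(C)(C)/[C:4](C)=[S+:6]/[O-:7].FC(F)(F)[C:1]#[CH:9]>>CC(C)(C)[C@@:4]1(C)[S:6][O:7][C:1](C(F)(F)F)=[CH:9]1`

Taken from left to right as drawn, the one reaction is a 1,3-dipolar cycloaddition of a sulfine (a thiocarbonyl oxide) to an alkyne and so is the other.

The two reactions differ in a single group: the 4-nitrophenyl member carries a 4-nitrophenyl group on C4 where the tert-butyl member carries a tert-butyl group. On the left-hand side of each reaction stand two molecules. One is the sulfine, in which C4 is doubly bonded to S6 and also bears a methyl group, while O7 is singly bonded to S6; S6 has a formal positive charge and O7 a formal negative charge. The other, the same in both members, is an alkyne with a trifluoromethyl group on C1 and a hydrogen on C9. On the right-hand side of each reaction stands one molecule, a five-membered ring that runs through C4, S6, O7, C1 and C9. Two bonds stand there that the left-hand side lacks: C4-C9 and O7-C1. No link between two atoms is lost outright: C4-S6 drops to a single bond, the triple bond C9-C1 is drawn as a double bond, and the formal charges on S6 and O7 are gone. On both sides a carbon of the changed group is bonded directly to C4, itself an atom whose bonds change. On the right-hand side C4 is a ring carbon bonded to S6 and C9. In the 4-nitrophenyl member, the nitro group stands at the para position of the benzene ring, away from C4.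

Structures are not part of the comparison: reactants and products are the gas-phase ones in both media; the reaction energies compared are electronic ones, from the single level B3LYP-D3(BJ)/def2-SVP; which member has the lower, that is the more negative, reaction energy is said only for differences above 1.0 kcal/mol; right-hand side less left-hand side, taken between the separate, relaxed molecules of the two sides: that is either member's reaction energy. In the gas phase, -60.7 kcal/mol is computed as the reaction energy of the 4-nitrophenyl member, -64.4 kcal/mol as that of the tert-butyl member; the difference comes to 3.7 kcal/mol, and the lower value belongs to the tert-butyl member. The reaction energies in a conductor-like polarizable continuum model of acetonitrile are -57.0 kcal/mol (the 4-nitrophenyl member) and -59.6 kcal/mol (the tert-butyl member), so that the tert-butyl member lies 2.6 kcal/mol lower. Run the tert-butyl member's reaction forwards and the 4-nitrophenyl member's backwards, on paper: the energy of that exchange is the tert-butyl member's reaction energy less the 4-nitrophenyl member's. The 4-nitrophenyl member's reaction energy shifts by +3.7 kcal/mol between the gas phase and the conductor-like model of acetonitrile; the tert-butyl member's shifts by +4.8 kcal/mol; with its sign, the difference is -3.7 kcal/mol before and -2.6 kcal/mol after the change, 1.1 kcal/mol apart. The count for this class covers 566 pairs built from 461 reactions: a reaction energy shifts by 4.7 kcal/mol in the median, a difference by 0.5 kcal/mol (sizes only); eight in ten differences change by 1.0 kcal/mol at most; ranking is possible in the gas phase for 435 pairs: in the conductor-like model of acetonitrile the ranking comes out the same in 411, opposite in 1, too close to call in 23; this pair was itself counted. Given a further pair from this class, take the difference as it stands in the gas phase and use that value in the conductor-like model of acetonitrile: eight pairs out of ten stay within 1.0 kcal/mol; the lower member stays the lower in 411 of 435 pairs that can be ranked; single reaction energies are shifted at least twice as much, 4.7 kcal/mol against 0.5 kcal/mol in the median; agreement between the two settings is counted; the accuracy of the continuum model is a separate matter. The rule, applied to this pair, misses by 1.1 kcal/mol, outside the 1.0 kcal/mol allowed; and the tert-butyl member keeps the lower reaction energy from the gas phase to the conductor-like model of acetonitrile.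

How often such an estimate holds was counted on some computed cases of the class; for further cases it may hold less often.

The def2-SVP basis is too small for the bonds of oxidised sulfur. B3LYP-D3(BJ)/def2-SVP puts the gas-phase reaction energies too low: on the same geometries ωB97M-V/def2-TZVP gives -52.0 kcal/mol for the 4-nitrophenyl member and -53.4 kcal/mol for the tert-butyl member. In acetonitrile, by the same solvent shifts as above, they become -48.3 kcal/mol for the 4-nitrophenyl member and -48.6 kcal/mol for the tert-butyl member, so there the two reaction energies are too close to rank.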